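A: The forecaster could see the structures, the bonds that change, the level and the medium. It could see no number of the calculation. The reaction as drawn is `C[N+:9](C)([CH2-:5])[CH2:4][CH2:3]C1CC1>>C[N:9](C)[CH3:5].C1CC1[CH:3]=[CH2:4]`.

B: Read the left side for me.

A: N9 carries a formal positive charge and four carbons: two methyl groups, the methylene C5 and the chain carbon C4. C5 carries the formal negative charge. C4 is joined to C3, and C3 holds H3, a second hydrogen and a cyclopropyl ring.

B: And which bonds must change?

A: H3-C5 forms, while H3-C3 and C4-N9 break. C3-C4 rises to a double bond, and the cyclopropyl ring stays on C3. On the right stand two separate molecules, and C5 ends as a methyl group on N9.

B: Give the step its name.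

A: The step drawn here, read from left to right, is an alpha',beta elimination of a free ammonium ylide over five centres, the ylide carbon taking the beta hydrogen, giving an alkene and a tertiary amine.

B: What did the forecaster reason from the drawing?

A: The forecaster reasoned that C5 would be a very strong base. It expected the hydrogen transfer to be well advanced at the transition state. It thought the loss of the amine should lag somewhat. The forecaster expected the cyclopropyl group to help the barrier only a little.

B: And the position of the transition state?

A: The forecaster reasoned that a zwitterion going to two neutral molecules would be strongly downhill. It expected that to push the transition state toward the reactants. It judged that the cyclic geometry would keep it from being very early. The forecaster concluded that the transition state would be central. It guessed a figure for the barrier and a distance for each of H3-C5 and C4-N9.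

B: Which energies do we use?

A: Unless something else is named, an energy here is an electronic energy at PBE0-D3(BJ)/def2-TZVP on geometries from B3LYP-D3(BJ)/def2-SVP in the gas phase, and a barrier is counted from the minimum at the reactant end of the path.

B: How high is the climb?

A: The calculation gives a barrier in electronic energy above the minimum at the reactant end of the path at PBE0-D3(BJ)/def2-TZVP//B3LYP-D3(BJ)/def2-SVP in the gas phase that comes to 8.9 kcal/mol. The blind forecast of 22.0 kcal/mol for the barrier in electronic energy above the minimum at the reactant end of the path at PBE0-D3(BJ)/def2-TZVP//B3LYP-D3(BJ)/def2-SVP in the gas phase came out 13.1 kcal/mol too high.

B: And the other end of the path?

A: The path closes with a reaction energy of -44.0 kcal/mol in electronic energy between the minima at the two ends of the path at PBE0-D3(BJ)/def2-TZVP//B3LYP-D3(BJ)/def2-SVP in the gas phase.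

B: Now the geometry, with the carbon-nitrogen bond.

A: The optimised structures show a C4-N9 distance of 1.53 Å at the reactant end of the path and a C4-N9 distance of 1.95 Å at the transition state. The forecast of 2.10 Å for C4-N9 came out 0.15 Å too long, which counts as a hit.

B: And the carbon that takes the hydrogen?

A: Here the path has an H3-C5 distance of 1.10 Å at the product end of the path and an H3-C5 distance of 2.21 Å at the transition state. The forecast of 1.40 Å for H3-C5 came out 0.81 Å too short.

B: What of the bond that gives the hydrogen up?

A: That bond shows an H3-C3 distance of 1.10 Å at the reactant end of the path and an H3-C3 distance of 1.13 Å at the transition state.

B: Which atoms carry the motion across the barrier?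

A: The computed structure has a single imaginary frequency of 201i cm-1. C4-N9 makes up 67% of the stretching of the three forming and breaking bonds in the imaginary mode. H3-C5 makes up 32% of the stretching of the three forming and breaking bonds in the imaginary mode. H3-C3 makes up 0% of the stretching of the three forming and breaking bonds in the imaginary mode.

B: How does the electron count look along the way?

A: Bond orders are Wiberg bond orders in the IAO basis and charges are IAO charges, at B3LYP-D3(BJ)/def2-SVP. The ylide carbon shows C5 with a charge of -0.68 e at the reactant end of the path and C5 with a charge of -0.52 e at the transition state. Its counterpart in the chain shows C4 with a charge of -0.15 e at the reactant end of the path and C4 with a charge of -0.29 e at the transition state.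

B: How far has each bond come?

A: The calculation has a C4-N9 bond order of 0.53 and an H3-C3 bond order of 0.86. Beside them stand an H3-C5 bond order of 0.08 and a C3-C4 bond order of 1.09. C4-N9 has made 42% of its change in bond order. H3-C3 has made 7% of its change in bond order. H3-C5 has made 7% of its change in bond order. The forecast that the loss of the amine would lag does not hold: the breaking of C4-N9 leads, and the hydrogen transfer is less advanced than expected. On average the three forming and breaking bonds stand at 18% of their change in bond order. The blind forecast that the transition state would be central does not hold: the saddle point is early.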